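Start with the groups that sit on or next to the reacting atoms in `CO[B:6](OC)[CH2:8]/[CH:3]=[CH:1]\C.FC[CH:5]=[O:2]>>CO[B:6](OC)[O:2][C@@H:5](CF)[C@H:1](C)[CH:3]=[CH2:8]`. The step drawn here, read from left to right, is an allylboration of an aldehyde. The boron partner, `CO[B:6](OC)[CH2:8]/[CH:3]=[CH:1]\C`, has boron B6 carrying two methoxy groups and bonded to the methylene carbon C8. C8 is attached to the alkene carbon C3, which bears one hydrogen and is double-bonded to C1. C1 carries a methyl group and one hydrogen, and as drawn that methyl group and C8 stand on the same side of the double bond. The other molecule, `FC[CH:5]=[O:2]`, is an aldehyde: C5 is double-bonded to O2 and carries one hydrogen and a fluoromethyl group. The fluorine is attached to the carbon next to C5 and takes no part in any bond change.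

Two bonds form: C1-C5 joins the methyl-bearing alkene carbon to the aldehyde carbon, and B6-O2 joins boron to the aldehyde oxygen. One bond breaks: C8-B6 is lost. In the same step, C3-C8 rises to a double bond, C1-C3 drops to a single bond and O2-C5 drops to a single bond. At the saddle point the reacting atoms C1, C3, C8, B6, O2 and C5 form a ring of six atoms, a chair. In the product, `CO[B:6](OC)[O:2][C@@H:5](CF)[C@H:1](C)[CH:3]=[CH2:8]`, C5 bears O2, the fluoromethyl group, one hydrogen and C1; C1 bears the methyl group, one hydrogen and a vinyl group made up of C3 and C8; B6 bears O2 and the two methoxy groups. C1 and C5 are both drawn as stereocentres.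

Both barriers are electronic energies in the gas phase, counted from the complex of the two partners, on geometries from B3LYP-D3(BJ)/def2-SVP. At B3LYP-D3(BJ)/def2-SVP the saddle point lies 1.9 kcal/mol below the separated molecules and above the complex to which they first bind, 11.2 kcal/mol below them: the barriers here count from that complex. One caution: in a basis of this size each partner borrows the other's basis functions once the two are close, which lowers the complex and the transition state by a few kcal/mol against the separated molecules (basis-set superposition). From B3LYP-D3(BJ)/def2-SVP to B3LYP-D3(BJ)/def2-TZVP this step's barrier goes from 9.3 kcal/mol to 12.6 kcal/mol: by +3.3 kcal/mol. That move has a median of +3.2 kcal/mol in its class (112 steps computed alike) and runs from +2.5 kcal/mol to +3.6 kcal/mol in eight of ten: this step lies inside that span. Add the class's median to a barrier at B3LYP-D3(BJ)/def2-SVP: in eight of ten or more of these steps the sum lay within 0.7 kcal/mol of the barrier at B3LYP-D3(BJ)/def2-TZVP; on a next step of the class allow for as much. This step's own sum, 12.5 kcal/mol, misses its barrier at B3LYP-D3(BJ)/def2-TZVP by 0.1 kcal/mol: within the allowance; without the median added the miss is 3.3 kcal/mol; this step is itself among the 112 steps counted.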